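On the reactant side of `COC(OC)/[CH:4]=[CH:8]/[CH2:1][N+:2](C)(C)[O-:7]>>COC(OC)[C@@H:4]([CH:8]=[CH2:1])[O:7][N:2](C)C`, C4 carries one hydrogen and a carbon bearing two methoxy groups, C4 and C8 are joined by a double bond drawn trans, and the methylene carbon C1 is bonded to N2, which also carries two methyl groups and the oxygen O7. The step drawn here, read from left to right, is a [2,3]-Meisenheimer rearrangement of an allylic amine oxide. The reactant `COC(/[CH:4]=[CH:8]/[CH2:1][N+:2](C)(C)[O-:7])OC` is an overall neutral amine oxide with two formal charges: N2 is drawn with a positive charge and O7 with a negative one. N2 has four neighbours in this structure, and C8 carries one hydrogen. The product `[CH2:1]=[CH:8][C@@H:4]([O:7][N:2](C)C)C(OC)OC` is an oxygen-substituted dimethylhydroxylamine with no formal charges, in which N2 has three neighbours. The new bond is C4-O7, and C1-N2 breaks. C4-C8 drops to a single bond, and C8-C1 rises to a double bond. C1 is a terminal methylene carbon in the product, at the end of a vinyl group attached to C4. C4 is a stereocentre in the product, drawn with a defined configuration, and its four substituents are one hydrogen, O7, C8 and the carbon bearing the two methoxy groups.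

The two levels differ in how the energy is computed, not in the structures: the geometries are those of B3LYP-D3(BJ)/def2-SVP; all energies are electronic energies in the gas phase; a reaction energy is the difference between the reactant and the product, each at its lowest located minimum. From B3LYP-D3(BJ)/def2-SVP to ωB97M-V/def2-TZVP this step's reaction energy goes from -16.9 kcal/mol to -14.6 kcal/mol: the reaction energy shifts by +2.3 kcal/mol. Within the class, over 91 counted steps, the median shift is +3.3 kcal/mol and eight of ten fall between +1.3 kcal/mol and +4.1 kcal/mol; this step is among those counted and lies inside that span. For a further step of this class, add 3.3 kcal/mol to the value at B3LYP-D3(BJ)/def2-SVP, and the result estimates that step's reaction energy at ωB97M-V/def2-TZVP; 2.0 kcal/mol is the margin, that span's farthest reach from its median; such a margin covers the move from one level to the other and says nothing of the error left at the second; in this class the margin exceeds half of the median shift (2.0 kcal/mol against 3.3 kcal/mol): eight of ten counted steps shift the same way, by anything from +1.3 kcal/mol to +4.1 kcal/mol, so the rule gives the direction rather than the size. Worked on this step, -16.9 kcal/mol plus 3.3 kcal/mol makes -13.6 kcal/mol, against -14.6 kcal/mol at ωB97M-V/def2-TZVP; the difference, 1.0 kcal/mol, is inside the margin; the rule aside, 2.3 kcal/mol separates the value at B3LYP-D3(BJ)/def2-SVP from the value at ωB97M-V/def2-TZVP.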